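Which groups sit on or next to the reacting atoms in `N#CCC/[C:7]([CH2:2]CC#N)=[O+:3]/[O-:8]>>N#CCC/[C:7](=[CH:2]\CC#N)[O:3][OH:8]`? C7 carries two chains, each ending in a cyano group, and it is double-bonded to O3. O3 bears the positive formal charge and is joined to the terminal O8, which bears the negative one. C2 is the methylene of one chain, bonded directly to C7 and holding H2. A further methylene separates C2 from its cyano group.

The step drawn here, read from left to right, is a 1,4-shift of a hydrogen from the syn alkyl group of a carbonyl oxide to its end oxygen.

Which bonds must change? As drawn, H2-O8 forms and H2-C2 breaks, while C2-C7 rises to a double bond and C7-O3 drops to a single bond.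

How high should the barrier be? The forecaster reasoned that H2 would have only a short distance to travel to O8. It expected the remote cyano groups to exert a mild pull. That pull should lower the barrier a little, and the two alkyl groups should stabilize the forming double bond.

And the energy of the whole step? The forecaster reasoned that a high-energy reactant gives way to a carbon-carbon double bond and a genuine oxygen-hydrogen bond. It judged that exchange to be clearly downhill.

What does the calculation say about the climb? The level is ωB97M-V/def2-TZVP//B3LYP-D3(BJ)/def2-SVP in the gas phase and the energies are given in electronic energy, unless something else is named; a barrier is counted from the reactant at its lowest located minimum. The reactant faces a barrier of 16.3 kcal/mol in electronic energy above the reactant at its lowest located minimum at ωB97M-V/def2-TZVP//B3LYP-D3(BJ)/def2-SVP in the gas phase. The blind forecast of 17.0 kcal/mol for the barrier in electronic energy above the reactant at its lowest located minimum at ωB97M-V/def2-TZVP//B3LYP-D3(BJ)/def2-SVP in the gas phase was 0.7 kcal/mol too high, which counts as a hit.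

What happens when the kind of energy changes? Zero-point energy enters next, and the step has a barrier of 13.7 kcal/mol in electronic energy with zero-point energy above the reactant at its lowest located minimum at ωB97M-V/def2-TZVP//B3LYP-D3(BJ)/def2-SVP in the gas phase. The enthalpy of activation is the difference in heat content between the saddle point and the reactant, with the zero-point and thermal energies of both included. For this step the calculation reports a barrier of 13.3 kcal/mol in enthalpy above the reactant at its lowest located minimum at ωB97M-V/def2-TZVP//B3LYP-D3(BJ)/def2-SVP in the gas phase. Free energy brings a barrier of 14.2 kcal/mol in free energy (harmonic, 1 atm) above the reactant at its lowest located minimum at ωB97M-V/def2-TZVP//B3LYP-D3(BJ)/def2-SVP in the gas phase. The treatment of the low modes brings a barrier of 14.1 kcal/mol in free energy (low modes after Grimme, 1 atm) above the reactant at its lowest located minimum at ωB97M-V/def2-TZVP//B3LYP-D3(BJ)/def2-SVP in the gas phase. The other standard state comes with a barrier of 14.2 kcal/mol in free energy (harmonic, 1 M) above the reactant at its lowest located minimum at ωB97M-V/def2-TZVP//B3LYP-D3(BJ)/def2-SVP in the gas phase and with a barrier of 14.1 kcal/mol in free energy (low modes after Grimme, 1 M) above the reactant at its lowest located minimum at ωB97M-V/def2-TZVP//B3LYP-D3(BJ)/def2-SVP in the gas phase.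

What happens when the method changes? Keeping the structures of the saddle point and of the minima on both sides as B3LYP-D3(BJ)/def2-SVP gave them, the barrier in electronic energy above the reactant at its lowest located minimum in the gas phase is 16.0 kcal/mol at B3LYP-D3(BJ)/def2-SVP, 18.5 kcal/mol at B3LYP-D3(BJ)/6-31G(d), 17.8 kcal/mol at ωB97X-D/6-311+G(d,p), 17.4 kcal/mol at ωB97X-D/def2-TZVP and 16.3 kcal/mol at ωB97M-V/def2-TZVP. A smaller basis set comes with the same functional as the geometry. Set against B3LYP-D3(BJ)/def2-SVP, B3LYP-D3(BJ)/6-31G(d)//B3LYP-D3(BJ)/def2-SVP raises the barrier, counted from the reactant at its lowest located minimum, by 2.5 kcal/mol, both in electronic energy in the gas phase. A further functional enters with two basis sets. Set against B3LYP-D3(BJ)/def2-SVP, ωB97X-D/6-311+G(d,p)//B3LYP-D3(BJ)/def2-SVP raises the barrier, counted from the reactant at its lowest located minimum, by 1.8 kcal/mol, both in electronic energy in the gas phase, and set against B3LYP-D3(BJ)/def2-SVP, ωB97X-D/def2-TZVP//B3LYP-D3(BJ)/def2-SVP raises the barrier, counted from the reactant at its lowest located minimum, by 1.4 kcal/mol, both in electronic energy in the gas phase.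

What does a surrounding continuum do to the barrier? Going from the gas phase to a conductor-like polarizable continuum model of toluene at B3LYP-D3(BJ)/def2-SVP, in electronic energy, raises the barrier, counted from the reactant at its lowest located minimum, by 1.5 kcal/mol, and going from the gas phase to the SMD (solvation model based on density) continuum model of toluene at B3LYP-D3(BJ)/def2-SVP, in electronic energy, raises the barrier, counted from the reactant at its lowest located minimum, by 1.1 kcal/mol. The second medium gives a separate pair of answers. Going from the gas phase to a conductor-like polarizable continuum model of acetonitrile at B3LYP-D3(BJ)/def2-SVP, in electronic energy, raises the barrier, counted from the reactant at its lowest located minimum, by 3.0 kcal/mol, and going from the gas phase to the SMD (solvation model based on density) continuum model of acetonitrile at B3LYP-D3(BJ)/def2-SVP, in electronic energy, raises the barrier, counted from the reactant at its lowest located minimum, by 2.5 kcal/mol.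

Where does the step lead? The path has a reaction energy in electronic energy between the minima at the two ends of the path at ωB97M-V/def2-TZVP//B3LYP-D3(BJ)/def2-SVP in the gas phase that comes to -20.8 kcal/mol. The path also has a reaction energy in electronic energy between the minima at the two ends of the path at B3LYP-D3(BJ)/def2-SVP in the gas phase that comes to -18.0 kcal/mol. The two sides have a reaction energy in electronic energy between the separate, relaxed molecules of the two sides at ωB97M-V/def2-TZVP//B3LYP-D3(BJ)/def2-SVP in the gas phase that comes to -19.4 kcal/mol. The blind forecast of -18.0 kcal/mol for the reaction energy in electronic energy between the separate, relaxed molecules of the two sides at ωB97M-V/def2-TZVP//B3LYP-D3(BJ)/def2-SVP in the gas phase was 1.4 kcal/mol too high, which counts as a hit.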